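Let us begin with what the forecaster could see, and what it could not. It saw the structures and the bonds that change, and it saw no number from the calculation. You get the same view: `CC(C)(C)O[C@](Oc1ccccc1)([N@@H+:3]1CC=C[C@@]1(C)COc1ccc(Cl)nc1)[O-:7].[O:2]=[c:6]1[nH:5]cccc1>>c1c(O[C@@](OC(C)(C)C)([N:3]2CC=C[C@]2(COc2ccc(Cl)nc2)C)[OH:7])cccc1.[OH:2][c:6]1cccc[n:5]1`

As drawn, the step is a proton relay via 2-pyridone that turns a zwitterionic tetrahedral adduct into the neutral form.

What can you read off the drawing? In the substrate, N3 bears H3 and a formal positive charge, while O7 bears a formal negative charge. Both atoms sit on one carbon, which also carries a tert-butoxy group and a phenoxy group. In the pyridone, N5 bears H5, and O2 is doubly bonded to C6, the ring neighbour of N5. Two bonds form, O7-H5 and H3-O2, and two break, N3-H3 and N5-H5.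

Now put yourself in the forecaster's place. How high should the barrier be? The forecaster reasoned that charges so close together would be poorly stabilised. It judged O7 a very strong base and the proton on N3 unusually acidic. It reasoned that neutralising the two charges should release a great deal of energy, even after paying for the move of the pyridone to its hydroxy tautomer. The forecaster concluded that a step so strongly downhill should have a low barrier. It assumed that the reactants would need little reorganisation.

And what should the two breaking bonds look like at the saddle point? The forecaster reasoned that O7 would be the most powerful driving partner. It expected strong stretching in N5-H5. It reasoned that the loss of H5 would make O2 more basic and that O2 would then pull on H3. The forecaster pictured N3-H3 as lengthened but clearly intact.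

Now for the calculation. OrbMol v2 (a neural network potential) yielded the energies and coordinates. For everything below, gas-phase electronic energy is meant, counted from the minimum on the reactant side, unless noted; in that minimum the molecules form one complex.

How high, then, is the barrier? The computation finds a 6.2 kcal/mol barrier. The blind forecast of 2.5 kcal/mol for the barrier was 3.7 kcal/mol too low. The path was traced from a single starting conformer.

What does the whole step release? Here you have a -0.1 kcal/mol reaction energy, between the minima at either end, with the products together as one complex. At this level, and between these minima, the step releases less energy than the forecaster expected.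

Let us go to the transition state, and take the two bonds that form. There you meet O7-H5 at 1.08 Å in the transition structure and H3-O2 at 1.35 Å at the saddle point. For comparison, you have an O7-H5 distance of 1.00 Å at the path's end and H3-O2 at 1.00 Å in the path's last minimum.

Lengths are one measure, and bond orders are another. Bond orders are Wiberg values, taken from GFN2-xTB. On that scale you read a bond order of 0.61 for O7-H5 at the transition state and a bond order of 0.31 for H3-O2. At O2 there is also a bond order of 1.32 for O2-C6.

What of the two bonds that break? At N3 you find a bond order of 0.57 for N3-H3. Its lengths are N3-H3 at 1.05 Å at the start of the path and N3-H3 at 1.17 Å at the saddle point. The guess of 1.20 Å for N3-H3 ended up 0.03 Å too long.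

At N5 you find a bond order of 0.24 for N5-H5. The optimised structures give an N5-H5 distance of 1.05 Å in the path's first minimum and N5-H5 at 1.46 Å at the saddle point. The forecast of 1.35 Å for N5-H5 came out 0.11 Å too short. The potential imitates ωB97M-V/def2-TZVPD. To agree with DFT on steps of this kind, the energy of the saddle point was lowered by three tenths of a kcal/mol.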